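Here is the reaction as drawn, and I want you to begin with the groups on the reacting atoms: `FC(F)(F)[C:2]1=[C:6](C(F)(F)F)[C@@:8]2(c3ccco3)O[C@@H:7]1[CH:1]=[CH:4]2>>FC(F)(F)[c:2]1[c:6](C(F)(F)F)[c:8](-c2ccco2)o[cH:7]1.[CH:4]#[CH:1]`. What do you see at C2 and C6? Each carries a trifluoromethyl group, and a double bond joins the two carbons. Now go to the two bridgeheads, C7 and C8. One oxygen links them, and it stays bonded to both on each side of the arrow. C7 carries one hydrogen and is bonded to C2 and C1. C8 carries a furan ring, attached through the ring carbon next to the ring oxygen, and is bonded to C6 and C4. That leaves C1 and C4, each with one hydrogen and with a double bond between them.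

What has to happen to reach the right-hand side? Two bonds break, C8-C4 and C7-C1, and no bond forms. C8-C4 belongs to the carbon with the furan ring, and C7-C1 to the carbon with the hydrogen. C1 and C4 leave as acetylene, and C1-C4 rises to a triple bond. Everything else stays in one molecule. Look at the ring made of the bridging oxygen, C7, C2, C6 and C8: it has five atoms, and in the product it is a furan. Its bonds have to be rewritten: C8-C6 rises to a double bond, C2-C7 rises to a double bond, and C6-C2 drops to a single bond. The furan ring on C8 takes no part, and the two trifluoromethyl groups stay where they are.

How high is the saddle point between these two ends? Each number in a solvent rests on single points at the gas-phase geometries, in electronic energy at B3LYP-D3(BJ)/def2-SVP, and is set against the gas phase; the barrier is counted from the minimum at the reactant end of the path; up to 0.5 kcal/mol counts as about the same. For this step the calculation finds a barrier of 33.7 kcal/mol in the gas phase. In the conductor-like model acetonitrile lowers the barrier by 0.1 kcal/mol and toluene lowers it by 0.1 kcal/mol: both count as about the same as in the gas phase. In SMD acetonitrile raises the barrier by 0.8 kcal/mol and toluene raises it by 0.9 kcal/mol. The two continuum models part most for toluene: SMD gives a barrier 1.0 kcal/mol higher than the conductor-like model. By charge is meant the IAO charge. The labelled atoms are the carbons C1, C2, C4, C6, C7 and C8 as drawn, and at them C8-C4 and C7-C1 break, C8-C6 and C2-C7 rise to double bonds, C6-C2 drops to a single bond and C1-C4 rises to a triple bond. The labelled atoms bear 0.17 e more charge, whatever its sign, at the transition state than at the reactant end of the path. Take 100 steps computed alike whose labelled atoms bear over 0.10 e more charge, signs aside, at the transition state: acetonitrile in the conductor-like model lowers the barrier in 62 of them, leaves it about the same in 21 and raises it in 17; this step is among the 21 with about the same barrier; in SMD acetonitrile raises this step's barrier.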